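`FC(F)[C:9]#[N+:8][S-:2].N#CC/[N:3]=[CH:6]/c1ccccc1>>N#CC[N:3]1[C:9](C(F)F)=[N:8][S:2][C@H:6]1c1ccccc1`

`FC(F)[C:9]#[N+:8][S-:2].FC(F)(F)/[N:3]=[CH:6]/c1ccccc1>>FC(F)[C:9]1=[N:8][S:2][C@@H:6](c2ccccc2)[N:3]1C(F)(F)F`

Taken from left to right as drawn, the one reaction is a 1,3-dipolar cycloaddition of a nitrile sulfide to an imine and so is the other.

The single change between the two reactions is the group on N3: a cyanomethyl group in the cyanomethyl member, a trifluoromethyl group in the trifluoromethyl member. On the left-hand side of each reaction stand two separate molecules. One is the same in both members: the nitrile sulfide, with a difluoromethyl group on C9, a triple bond from C9 to N8, and S2 on N8. It is drawn with a positive formal charge on N8 and a negative one on S2. The other is the imine, with a double bond between N3 and C6, and with a phenyl ring and a hydrogen on C6. On the right-hand side of each reaction stands one molecule with a five-membered ring. That ring runs from N3 through C9, N8 and S2 to C6 and back to N3. Two bonds form, C9-N3 and S2-C6, and no bond breaks as drawn. N3-C6 drops to a single bond, C9-N8 is drawn as a double bond on the right-hand side, and the formal charges on N8 and S2 are gone. The changed group sits directly on N3, an atom whose bonds change, on both sides: on the imine nitrogen at the left, on the ring nitrogen at the right. It is bonded to N3 through its methylene carbon in the cyanomethyl member and through its carbon bearing three fluorines in the trifluoromethyl member.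

Structures are not part of the comparison: reactants and products are the gas-phase ones in both media; only the medium changes; the reaction energies stay electronic and at B3LYP-D3(BJ)/def2-SVP; lower means more negative or less positive, and a lower member is named only where the two differ by more than 1.0 kcal/mol; both reaction energies are defined alike: the difference between the separate, relaxed molecules of the two sides, with the left-hand side subtracted.

In the gas phase the reaction energy of the cyanomethyl member is -47.4 kcal/mol and that of the trifluoromethyl member -40.4 kcal/mol: the cyanomethyl member is lower in reaction energy by 7.0 kcal/mol.

The cyanomethyl member's reaction energy in a conductor-like polarizable continuum model of toluene amounts to -46.6 kcal/mol, the trifluoromethyl member's to -39.0 kcal/mol, so that the cyanomethyl member lies 7.6 kcal/mol lower.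

Run the trifluoromethyl member's reaction forwards and the cyanomethyl member's backwards, on paper: the energy of that exchange is the trifluoromethyl member's reaction energy less the cyanomethyl member's.

The cyanomethyl member's reaction energy shifts by +0.8 kcal/mol between the gas phase and the conductor-like model of toluene; the trifluoromethyl member's shifts by +1.4 kcal/mol; with its sign, the difference is +7.0 kcal/mol before and +7.6 kcal/mol after the change, 0.6 kcal/mol apart.

For this class the count runs over 67 pairs, which draw on 56 reactions: the median sizes are 1.3 kcal/mol for the shift of a reaction energy and 0.9 kcal/mol for the change of a difference; in eight pairs out of ten the change stays at 1.2 kcal/mol or less; for the 51 pairs that can be ranked in the gas phase, the ranking in the conductor-like model of toluene is the same in 50, reversed in none and too close to call in 1; this pair was itself counted.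

Looking ahead to the next pair of this class, the difference in the conductor-like model of toluene can be put equal to the one in the gas phase, a rule that is off by 1.2 kcal/mol or less eight times out of ten; the ranking is kept in 50 of 51 ranked pairs; for a single reaction energy the median shift is 1.3 kcal/mol, above the difference's 0.9 kcal/mol yet under two times that; the 1.2 kcal/mol reflects how the differences scatter, not how accurate the continuum model is.

Carried over unchanged, this pair's difference would be off by 0.6 kcal/mol, within the 1.2 kcal/mol allowed; the ranking is the same both times: the cyanomethyl member lies lower in the gas phase and in the conductor-like model of toluene.

How often such an estimate holds was counted on some computed cases of the class; for further cases it may hold less often.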